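Which bonds does this step change, and what is each molecule on its two sides? In the step `C[C:8]1=[C:3](c2ncco2)[CH2:4][N:7]=[N:5][CH2:9]1>>C[C:8]([C:3](c1ncco1)=[CH2:4])=[CH2:9].[N:7]#[N:5]`, the left side carries an oxazole ring on C3, joined through the oxazole carbon that lies between its oxygen and its nitrogen, and a methyl group on C8, while C4 and C9, the two carbons bonded to the nitrogen atoms, are unsubstituted methylene groups. The step drawn here, read from left to right, is a retro-Diels-Alder loss of dinitrogen from a 3,6-dihydropyridazine to a diene. The reactant `C[C:8]1=[C:3](c2ncco2)[CH2:4][N:7]=[N:5][CH2:9]1` is a single molecule, a six-membered ring with two adjacent nitrogen atoms and two double bonds, one between those nitrogens and one between two ring carbons. On the right stand two molecules: the open-chain diene `[CH2:9]=[C:8](C)[C:3](=[CH2:4])c1ncco1`, whose methylene ends are C4 and C9 and whose inner carbons are C3, with the oxazole ring, and C8, with the methyl group; and dinitrogen `[N:7]#[N:5]`. Two bonds break: C4-N7 and C9-N5. Every bond of the product side joins atoms that are bonded in the reactant as well, so no bond forms between atoms that were apart. C3-C4 rises to a double bond, and C8-C9 rises to a double bond. C3-C8 drops to a single bond. N5-N7 rises to a triple bond in the dinitrogen molecule. The class is one in which one molecule becomes two; for both reaction energies the reactant side's energy is taken off the product side's: a difference between the separate, relaxed molecules of the two sides; everything here is at B3LYP-D3(BJ)/def2-SVP in the gas phase, the geometries and harmonic frequencies too; free energies are for ideal gases at 298.15 K, each species at 1 atm. This step has an electronic reaction energy of -26.3 kcal/mol; in free energy it stands at -41.0 kcal/mol: a correction of -14.7 kcal/mol. By itself the entropy term is -12.1 kcal/mol: each of the two products has translation and rotation of its own, where the one reactant had a single share; zero-point energy and thermal enthalpy make up the other -2.6 kcal/mol of the correction. Whatever the class, over 8,144 computed steps in which one molecule becomes two, the largest with 24 non-hydrogen atoms, around a median of -15.1 kcal/mol, four in five of the corrections lie from -17.1 kcal/mol to -13.3 kcal/mol; without a class to go by, the estimate is the electronic reaction energy less 15.1 kcal/mol, give or take 2.0 kcal/mol. The margin is too narrow for some kinds of splitting, though, which take off about 18 kcal/mol. -14.8 kcal/mol is the median correction of 345 counted steps of this one class; four in five of them lie from -15.4 kcal/mol to -14.1 kcal/mol; the step told here stands inside that range. For a further step of the class: take 14.8 kcal/mol off its electronic reaction energy to obtain the one in free energy; margin 0.7 kcal/mol (how far that range reaches from its median); a margin here is on the correction alone, not on the reaction energy's own accuracy. On this step the coarser rule gives -41.4 kcal/mol against -41.0 kcal/mol computed: 0.4 kcal/mol apart, inside the coarser rule's margin of 2.0 kcal/mol. The class's rule, worked likewise: -26.3 kcal/mol less 14.8 kcal/mol gives -41.1 kcal/mol, 0.1 kcal/mol from the computed -41.0 kcal/mol, inside the class's margin of 0.7 kcal/mol; on this step the class's rule is the closer of the two. For steps of this kind the more reliable ωB97M-V/def2-TZVP puts the electronic reaction energy about 5 kcal/mol lower than B3LYP-D3(BJ)/def2-SVP does, which would make it about -31 kcal/mol for this step.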